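`C[C:3]1=[C:8](C)[C@H:1](c2cccnc2)[C:9]1=O`

Start with what both paths have in common, and with what can be read off without any calculation. Each begins from a four-membered ring of C1, C3, C8 and C9. C9 carries the ring's carbonyl oxygen. C3 and C8 each carry a methyl group and are joined by the ring's double bond. C1 carries a hydrogen and a pyridine ring. The Z-alkene path is drawn as `C[C:3]1=[C:8](C)[C@H:1](c2cccnc2)[C:9]1=O>>C[C:3](/[C:8](C)=[CH:1]\c1cccnc1)=[C:9]=O`. The E-alkene path is drawn as `C[C:3]1=[C:8](C)[C@@H:1](c2cccnc2)[C:9]1=O>>C[C:3](/[C:8](C)=[CH:1]/c1cccnc1)=[C:9]=O`.

What has to happen to the bonds? On both drawings one bond breaks, C9-C1, and the ring opens. C9-C3 rises to a double bond, C8-C1 rises to a double bond, and C3-C8 drops to a single bond. C9 ends up doubly bound to both C3 and its oxygen, while C1 keeps its hydrogen and its pyridine ring. The list of bonds is one list for both paths, and it gives a sceptic nothing to tell them apart.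

What does tell them apart? The products differ in the arrangement about C8-C1: `CC(=C=O)/C(C)=C\c1cccnc1` is the Z-alkene and `CC(=C=O)/C(C)=C/c1cccnc1` is the E-alkene. The two starting drawings are mirror images, but the handedness written at C1 is arbitrary, as either enantiomer can take either path.

Several things need to be known before any comparison can be trusted. How high is the barrier on each path? At the transition state, how long is C9-C1 on each path, and how much of its change in bond order has it made? How do the two products compare in energy with their reactants? And how much of any gap hangs on the method behind the geometries?

Any barrier needs its terms fixed: unless something else is named, an energy here is an electronic energy at ωB97M-V/def2-TZVP on geometries from B3LYP-D3(BJ)/def2-SVP in the gas phase, and a barrier is counted from the minimum at the reactant end of the path. With those terms settled, the two transition states can be put side by side. In the calculation, going from the Z-alkene path to the E-alkene path lowers the barrier in electronic energy above the minimum at the reactant end of the path at ωB97M-V/def2-TZVP//B3LYP-D3(BJ)/def2-SVP in the gas phase by 3.5 kcal/mol, from 30.7 kcal/mol to 27.2 kcal/mol. On that gap, the E-alkene path is favoured over the Z-alkene path, of the paths computed.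

A careful reader now wants to look inside the transition states. Has the ring opened to a different extent on one path? That question needs a definition: the bond orders are of Wiberg's kind, in the IAO basis, at B3LYP-D3(BJ)/def2-SVP. For the breaking bond, the two paths are about the same in the C9-C1 distance and the share of its change in bond order that C9-C1 has made, all at the transition state.

The products are the next thing to check: the reaction energy in electronic energy between the minima at the two ends of the path at ωB97M-V/def2-TZVP//B3LYP-D3(BJ)/def2-SVP in the gas phase on the Z-alkene path, 6.4 kcal/mol, and that on the E-alkene path, 6.8 kcal/mol, are about the same.

One check remains, on the method used for the geometries. Set the next two numbers beside the gap given above. The Z-alkene path has a barrier of 26.6 kcal/mol in electronic energy above the minimum at the reactant end of the path at B3LYP-D3(BJ)/def2-SVP in the gas phase on the Z-alkene path. The E-alkene path has a barrier of 22.7 kcal/mol in electronic energy above the minimum at the reactant end of the path at B3LYP-D3(BJ)/def2-SVP in the gas phase on the E-alkene path.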